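`C=C[C:7]#[N+:2][O-:6].CC/[CH:5]=[CH:8]/[N+](=O)[O-]>>C=C[C:7]1=[N:2][O:6][C@@H:8]([N+](=O)[O-])[C@@H:5]1CC`

`C=C[C:7]#[N+:2][O-:6].O=[N+]([O-])/[CH:8]=[CH:5]/C1CC1>>C=C[C:7]1=[N:2][O:6][C@H:8]([N+](=O)[O-])[C@H:5]1C1CC1`

The two reactions drawn here belong to one class: read from left to right, each is a 1,3-dipolar cycloaddition of a nitrile oxide to an alkene.

The single change between the two structures is the group on C5: an ethyl group in the ethyl member, a cyclopropyl group in the cyclopropyl member. The ethyl group is a chain of two carbons; the cyclopropyl group is a ring of three carbons, attached through one of them. The nitrile oxide is one and the same molecule in both reactions: C7 carries a vinyl group and is triple-bonded to N2, and N2 carries O6, with a formal positive charge on N2 and a formal negative charge on O6. Its partner is an alkene with the double bond C5-C8; C8 carries a nitro group and one hydrogen, and C5 carries one hydrogen and the varied group. In each reaction two bonds form: C7-C5 and O6-C8. No bonded pair of atoms comes apart. C5-C8 drops to a single bond, and C7-N2 is drawn as a double bond in the product. The varied group sits directly on a reacting atom: C5, one end of the new bond to C7. Each product is a five-membered ring of C7, N2, O6, C8 and C5, and it keeps the vinyl group on C7 and the nitro group on C8.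

A barrier means, for both members, the height above the separated molecules; gaps of 1.0 kcal/mol or less are left uncalled; every barrier below is an electronic energy in the gas phase; one set of geometries, from B3LYP-D3(BJ)/def2-SVP, serves both levels. At B3LYP-D3(BJ)/def2-SVP, the ethyl member has a barrier of 9.5 kcal/mol and the cyclopropyl member one of 11.2 kcal/mol: the two lie 1.7 kcal/mol apart, and the ethyl member has the lower barrier. The ethyl member comes to a barrier of 14.2 kcal/mol at ωB97M-V/def2-TZVP, the cyclopropyl member to one of 15.7 kcal/mol; the gap is 1.5 kcal/mol, and the lower barrier is the ethyl member's. Set against B3LYP-D3(BJ)/def2-SVP, ωB97M-V/def2-TZVP moves the ethyl member's barrier by +4.7 kcal/mol and the cyclopropyl member's by +4.5 kcal/mol; taken as the cyclopropyl member's barrier less the ethyl member's, the gap is +1.7 kcal/mol at B3LYP-D3(BJ)/def2-SVP and +1.5 kcal/mol at ωB97M-V/def2-TZVP, a move of 0.2 kcal/mol. Across 781 counted pairs of 884 reactions in this class, a gap moves by 0.3 kcal/mol in the median where a barrier moves by 4.8 kcal/mol (sizes alone), and by 0.6 kcal/mol or less in eight pairs of ten; the order that is called at B3LYP-D3(BJ)/def2-SVP, in 445 pairs, stands at ωB97M-V/def2-TZVP in 409, is turned round in none and is too close to call in 36; this pair is one of those counted. Where a further pair of the class comes in, the gap at B3LYP-D3(BJ)/def2-SVP stands for the gap at ωB97M-V/def2-TZVP, give or take 0.6 kcal/mol in eight cases of ten; the barriers themselves move at least twice as far: 4.8 kcal/mol in the median against 0.3 kcal/mol; these numbers are on the change of level alone, not on how true either level is. The gap of this pair moves by 0.2 kcal/mol, which lies within the 0.6 kcal/mol that covers eight cases of ten; and the order stands: the lower barrier is the ethyl member's at B3LYP-D3(BJ)/def2-SVP and at ωB97M-V/def2-TZVP.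

How often such an estimate holds was counted on some computed cases of the class; for further cases it may hold less often.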